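`Clc1cccc([N:8]=[N+:4]=[N-:6])c1.C[C:1](C)=[CH2:7]`

Two new bonds have to be made and two drawn double bonds have to give up a bond each: N8-C7 forms, N6-C1 forms, N8-N4 drops to a single bond, and C7-C1 drops to a single bond. Nothing breaks outright, and every atom of both molecules ends up in the product. The whole change, with its labels, is `Clc1cccc([N:8]=[N+:4]=[N-:6])c1.C[C:1](C)=[CH2:7]>>C[C:1]1(C)[N:6]=[N:4][N:8](c2cccc(Cl)c2)[CH2:7]1`.

The first bottle on the shelf holds `[N-:6]=[N+:4]=[N:8]c1cccc(Cl)c1`, an aryl azide: a benzene ring carrying a chain of three nitrogens on one carbon and a chlorine meta to that carbon. N8 is the nitrogen attached to the ring. N4 is the middle nitrogen, with a formal plus charge. N6 is the terminal nitrogen, with a formal minus charge and no substituent. The chlorine sits on the ring and on none of the reacting atoms.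

The second molecule is `[CH2:7]=[C:1](C)C`, isobutene, a four-carbon alkene. C1 is its substituted alkene carbon and carries two methyl groups. C7 is the methylene end, with two hydrogens and no other group.

The product is `C[C:1]1(C)[CH2:7][N:8](c2cccc(Cl)c2)[N:4]=[N:6]1`, a triazoline, drawn neutral with no formal charges. Its five-membered ring runs N8, N4, N6, C1, C7 and back to N8, and the one double bond in that ring lies between N4 and N6. The chlorophenyl group stays on N8, which is now a ring nitrogen with C7 as its neighbour. Both methyl groups stay on C1, now a ring carbon with no hydrogen, standing next to N6. C7 remains a methylene group, now in the ring between C1 and N8. The chlorine keeps its meta place on the aryl ring.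

46 reactions that we have computed ourselves make up a card of this reaction's class: each, as drawn, a 1,3-dipolar cycloaddition of an azide to an alkene, each with a path that joins its two ends; all of them are computed here along the path that bonds the substituted carbon of the alkene to the terminal nitrogen of the azide, and pair an azide with a 1,1-disubstituted alkene. The level is ωB97M-V/def2-TZVP//B3LYP-D3(BJ)/def2-SVP in the gas phase, the energies are electronic, and a barrier counts from the separated molecules. The card's barriers have a median of 19.2 kcal/mol; eight of ten lie between 15.7 kcal/mol and 22.0 kcal/mol. Tried on its own members, each left out in turn, the median of the others misses the calculated barrier by 2.5 kcal/mol on the mean; 33% of these estimates lie within two kcal/mol. The card's estimate for this reaction, made without it, comes to 19.2 kcal/mol. Its calculated barrier is 21.2 kcal/mol. Among the card's barriers this one lies inside the span that holds eight of ten. The estimate missed by 2.0 kcal/mol, too low; that is about as large as the card's mean error of 2.5 kcal/mol. At the saddle point, N8-C7: between 2.02 Å and 2.18 Å in eight of ten of the card's reactions, 2.12 Å by the card's estimate, 2.18 Å in the calculation; N6-C1: between 2.14 Å and 2.28 Å in eight of ten of the card's reactions, 2.19 Å by the card's estimate, 2.14 Å in the calculation. Judged by how far the bond changes have come, the transition state is early.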